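How high is the barrier for this step, and how much does that number depend on the level of theory?

Let's begin with the drawing, because the levels only make sense once you know which atoms are involved: `COC(=O)[CH:7]=[N+:3]=[N-:6].C[C:4](C(=O)C(F)(F)F)=[CH2:2]>>COC(=O)[C@H:7]1[N:3]=[N:6][CH2:2][C@:4]1(C)C(=O)C(F)(F)F`. On the left, C7 carries the ester group and one hydrogen, and it is bonded to N3, which is bonded in turn to the terminal N6. In the alkene, C4 carries a methyl group and a carbonyl group bearing a trifluoromethyl group, while C2 is a bare methylene end. On the right, C7 is joined to C4 and N6 to C2, so a five-membered ring closes through C7, N3, N6, C2 and C4. The two new bonds are C7-C4 and N6-C2. In the same step, C7-N3 drops to a single bond and C4-C2 drops to a single bond.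

As drawn, from left to right, this step is a 1,3-dipolar cycloaddition of a diazo compound to an alkene.

At the saddle point the reacting atoms form a ring of five atoms. That saddle point and the minima on both sides were optimised at B3LYP-D3(BJ)/def2-SVP in gas phase, and every other level here is a single-point energy on those same structures.

So you have two open questions. How high is the saddle point at the level of the geometry? And what number does each of the other levels assign to it? Unless something else is named, barriers are counted from the separated molecules and given in electronic energy, in the gas phase, at B3LYP-D3(BJ)/def2-SVP.

For the first question, the calculation arrives at an 11.1 kcal/mol barrier above the separated molecules, in electronic energy at B3LYP-D3(BJ)/def2-SVP in the gas phase. For the two sides of the step, it yields a -21.2 kcal/mol reaction energy between the separate, relaxed molecules of the two sides, in electronic energy at B3LYP-D3(BJ)/def2-SVP in the gas phase.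

The next level keeps the same basis set and leaves out the dispersion term. The step then has a 21.2 kcal/mol barrier above the separated molecules, in electronic energy at B3LYP/def2-SVP//B3LYP-D3(BJ)/def2-SVP in the gas phase. Its two sides are separated by a -12.1 kcal/mol reaction energy between the separate, relaxed molecules of the two sides, in electronic energy at B3LYP/def2-SVP//B3LYP-D3(BJ)/def2-SVP in the gas phase.

What is the dispersion term's own share of the barrier? At B3LYP-D3(BJ)/def2-SVP, in electronic energy, the D3(BJ) dispersion term lowers the barrier, counted from the separated molecules, by 10.1 kcal/mol.

Three levels remain, and each brings a new functional and a new basis set. Take the Minnesota functional next. There the step has a 15.3 kcal/mol barrier above the separated molecules, in electronic energy at M06-2X/6-311+G(d,p)//B3LYP-D3(BJ)/def2-SVP in the gas phase. Its two sides are separated by a -25.1 kcal/mol reaction energy between the separate, relaxed molecules of the two sides, in electronic energy at M06-2X/6-311+G(d,p)//B3LYP-D3(BJ)/def2-SVP in the gas phase. Set that beside the starting level: from B3LYP-D3(BJ)/def2-SVP to M06-2X/6-311+G(d,p)//B3LYP-D3(BJ)/def2-SVP the barrier, counted from the separated molecules, rises by 4.2 kcal/mol; both barriers are in electronic energy in the gas phase.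

Now for the hybrid with the dispersion term back in place. This single point assigns the step a 14.3 kcal/mol barrier above the separated molecules, in electronic energy at PBE0-D3(BJ)/def2-TZVP//B3LYP-D3(BJ)/def2-SVP in the gas phase. The two sides stand at a -24.4 kcal/mol reaction energy between the separate, relaxed molecules of the two sides, in electronic energy at PBE0-D3(BJ)/def2-TZVP//B3LYP-D3(BJ)/def2-SVP in the gas phase. Again, set it beside the starting level: from B3LYP-D3(BJ)/def2-SVP to PBE0-D3(BJ)/def2-TZVP//B3LYP-D3(BJ)/def2-SVP the barrier, counted from the separated molecules, rises by 3.2 kcal/mol; both barriers are in electronic energy in the gas phase.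

One level is left. Its single point assigns the step a 16.8 kcal/mol barrier above the separated molecules, in electronic energy at ωB97M-V/def2-TZVP//B3LYP-D3(BJ)/def2-SVP in the gas phase. For the two sides it yields a -26.2 kcal/mol reaction energy between the separate, relaxed molecules of the two sides, in electronic energy at ωB97M-V/def2-TZVP//B3LYP-D3(BJ)/def2-SVP in the gas phase. The last comparison runs the same way: from B3LYP-D3(BJ)/def2-SVP to ωB97M-V/def2-TZVP//B3LYP-D3(BJ)/def2-SVP the barrier, counted from the separated molecules, rises by 5.7 kcal/mol; both barriers are in electronic energy in the gas phase.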